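`O=S(=O)(c1ccccc1)[CH:6]=[N+:9]=[N-:8].C/[CH:1]=[CH:5]\C=O`

The diazo compound carries a phenylsulfonyl group and one hydrogen on C6, which is bonded to N9, and N8 is its terminal nitrogen. In the other partner, the double bond C5-C1 has an aldehyde group on C5 and a methyl group on C1. The reaction as drawn is `O=S(=O)(c1ccccc1)[CH:6]=[N+:9]=[N-:8].C/[CH:1]=[CH:5]\C=O>>C[C@@H:1]1[N:8]=[N:9][C@@H:6](S(=O)(=O)c2ccccc2)[C@@H:5]1C=O`. As drawn, from left to right, this step is a 1,3-dipolar cycloaddition of a diazo compound to an alkene.

Which bonds change? C6-C5 and N8-C1 are the two new bonds, and they close a five-membered ring. That ring runs through C1, N8, N9, C6 and C5. C5-C1 drops to a single bond. C6-N9 drops to a single bond as well.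

What should the structures alone lead one to anticipate? The forecaster reasoned that the sulfonyl group pulls electron density from the dipole and that the enal is itself electron poor. It expected only a modest narrowing of the frontier orbital gap. The barrier should be that of an ordinary concerted reaction between two deactivated partners. The forecaster reasoned that two strong sigma bonds replace two weaker pi bonds and that the diazo unit settles into an azo linkage inside the ring, so the reaction should be strongly exothermic.

How high is the climb in the calculation? What follows is electronic energy at ωB97M-V/def2-TZVP on geometries from B3LYP-D3(BJ)/def2-SVP in the gas phase wherever nothing else is named, with each barrier counted from the separated molecules. For this step the calculation finds a 14.2 kcal/mol barrier in electronic energy above the separated molecules at ωB97M-V/def2-TZVP//B3LYP-D3(BJ)/def2-SVP in the gas phase. The blind forecast of 15.0 kcal/mol for the barrier in electronic energy above the separated molecules at ωB97M-V/def2-TZVP//B3LYP-D3(BJ)/def2-SVP in the gas phase was 0.8 kcal/mol too high, which counts as a hit.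

What happens to that number when the kind of energy changes? With zero-point energy the step has a 15.7 kcal/mol barrier in electronic energy with zero-point energy above the separated molecules at ωB97M-V/def2-TZVP//B3LYP-D3(BJ)/def2-SVP in the gas phase. As enthalpy it has a 15.0 kcal/mol barrier in enthalpy above the separated molecules at ωB97M-V/def2-TZVP//B3LYP-D3(BJ)/def2-SVP in the gas phase.

The free energy of activation is the free energy of the saddle point minus that of the reactants in their standard state, the quantity that enters the rate of a step. The harmonic treatment gives a 29.0 kcal/mol barrier in free energy (harmonic, 1 atm) above the separated molecules at ωB97M-V/def2-TZVP//B3LYP-D3(BJ)/def2-SVP in the gas phase. With the low modes treated after Grimme, the step shows a 29.8 kcal/mol barrier in free energy (low modes after Grimme, 1 atm) above the separated molecules at ωB97M-V/def2-TZVP//B3LYP-D3(BJ)/def2-SVP in the gas phase. That treatment at the other standard state comes to a 27.9 kcal/mol barrier in free energy (low modes after Grimme, 1 M) above the separated molecules at ωB97M-V/def2-TZVP//B3LYP-D3(BJ)/def2-SVP in the gas phase.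

What do other levels give on the same geometries? On the geometries optimised at B3LYP-D3(BJ)/def2-SVP, the saddle point's and those of the minima on both sides, the barrier in electronic energy above the separated molecules in the gas phase comes to 8.1 kcal/mol at B3LYP-D3(BJ)/def2-SVP, 10.9 kcal/mol at M06-2X/6-31G(d), 7.7 kcal/mol at PBE0-D3(BJ)/def2-SVP, 13.6 kcal/mol at ωB97X-D/6-311+G(d,p) and 14.2 kcal/mol at ωB97M-V/def2-TZVP.

Where does solvent leave the barrier? For acetonitrile, going from the gas phase to a conductor-like polarizable continuum model of acetonitrile at B3LYP-D3(BJ)/def2-SVP, in electronic energy, raises the barrier, counted from the separated molecules, by 1.7 kcal/mol. For toluene, going from the gas phase to a conductor-like polarizable continuum model of toluene at B3LYP-D3(BJ)/def2-SVP, in electronic energy, moves the barrier, counted from the separated molecules, by 0.9 kcal/mol, which counts as about the same.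

Where does the step lead? The path ends with a reaction energy in electronic energy between the minima at the two ends of the path at ωB97M-V/def2-TZVP//B3LYP-D3(BJ)/def2-SVP in the gas phase that comes to -33.0 kcal/mol. The calculation also yields a reaction energy in electronic energy between the separate, relaxed molecules of the two sides at ωB97M-V/def2-TZVP//B3LYP-D3(BJ)/def2-SVP in the gas phase that comes to -39.3 kcal/mol. The blind forecast of -32.0 kcal/mol for the reaction energy in electronic energy between the separate, relaxed molecules of the two sides at ωB97M-V/def2-TZVP//B3LYP-D3(BJ)/def2-SVP in the gas phase was 7.3 kcal/mol too high.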